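How far along its path does the saddle point of this step lie, and where does that stand among the steps of its class?

Let us begin at the reactant end of the path, before any bond has started to change, with the reaction as drawn: `CC/[CH:1]=[CH:4]/[CH2:2][O:5][CH:3]=[CH2:7]>>CC[C@H:1]([CH2:7][CH:3]=[O:5])[CH:4]=[CH2:2]`.

The step drawn here, read from left to right, is a Claisen-type [3,3]-sigmatropic rearrangement of an allyl vinyl or allyl aryl ether, sulfide or amine.

On the left stands an open-chain ether, and O5 carries its two carbon arms. One arm is a vinyl group: C3 is bonded to O5, and C7-C3 is a double bond with C7 as the methylene end. The other arm begins at the methylene carbon C2, which is bonded to O5 and to C4. C4-C1 is a double bond, drawn trans, and C1 carries the ethyl group. Read along the molecule, the reacting atoms make one chain: C7, C3, O5, C2, C4, C1. Its two ends are C7 and C1.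

On the right stands an aldehyde. C3 is the aldehyde carbon, with O5 as its oxygen, and C7 is the methylene carbon next to it. C1 now bears one hydrogen, the ethyl group, C7 and C4, and it is a stereocentre as drawn. C4 and C2 make up a vinyl group on C1, with C2 as its methylene end.

Now take the changes bond by bond. C7-C1 forms, joining the two ends of the chain. O5-C2 breaks, so the allyl part leaves the oxygen. The other four bonds change order: C3-O5 rises to a double bond, C7-C3 drops to a single bond, C2-C4 rises to a double bond, and C4-C1 drops to a single bond.

What do the reacting atoms bear? C1 is the one with a carbon group beyond the chain, the ethyl group, whose methylene carbon is its neighbour. C3 and C4 each carry one hydrogen, C2 and C7 each carry two, and O5 carries none.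

At the saddle point the reacting atoms form a ring of six atoms, a boat, made up of C7, C3, O5, C2, C4 and C1. The question is how far C7-C1 and O5-C2 have come in that ring.

Counted from the minimum at the reactant end of the path, the energies are electronic, at B3LYP-D3(BJ)/def2-SVP in the gas phase; how far a bond has come is measured by the share made of its change in Wiberg bond order from end to end of the path. The barrier comes to 31.1 kcal/mol, the reaction energy to -14.5 kcal/mol. At the saddle point C7-C1 measures 2.43 Å (bond order 0.29) and O5-C2 measures 2.00 Å (bond order 0.37). There the two forming and breaking bonds have come 45% of their way on the mean; in its class, 2,117 steps computed alike, the median is 44% and eight of ten lie between 37% and 54%: this step lies inside that span. These steps split at their median reaction energy, -16.3 kcal/mol: the more downhill half has its saddle points at a median of 41%, the other half at 46%: in this class the bonds have come less far at the saddle points of the more downhill steps; this step is of the less downhill half. Three classes computed alike, in the order of their median reaction energies, each with that median and with the median of how far the bonds have come at its saddle points: a retro-Diels-Alder loss of dinitrogen from the bicyclic adduct of an azine and an alkene, 196 steps: -35.2 kcal/mol, 39%; this step's class, 2,117 steps: -16.3 kcal/mol, 44%; a loss of dihydrogen from a five-membered ring (a 1,4-elimination across the ring), 128 steps: +10.1 kcal/mol, 47%. Eight of ten or more of the steps of this step's class keep within 10 points of its median; allow for as much on a next step of the class; less far the more downhill that next step is.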